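Which bonds have to be made and broken in `C1CC([C:5]([CH:2]=[C:4]=[O:9])=[O:1])C1.CO[C:7]#[CH:10]>>CO[c:7]1[o:1][c:5](C2CCC2)[cH:2][c:4](=[O:9])[cH:10]1`, and what stands on each side of this step?

As drawn, from left to right, this step is a [4+2] cycloaddition of an alpha-oxoketene with an alkyne to a 4H-pyran-4-one.

The bonds to be made are O1-C7 and C4-C10. Each pair of atoms bonded on the left stays bonded on the right, so the step breaks none outright. On the left stands the alpha-oxoketene `[O:9]=[C:4]=[CH:2][C:5](=[O:1])C1CCC1`: the ketone carbon C5 carries O1 and a cyclobutyl group, and it is joined through C2, a carbon with one hydrogen, to the ketene carbon C4, which carries O9. Beside it stands the alkyne `[CH:10]#[C:7]OC`, with a methoxy group on C7 and a hydrogen on C10, the two ends of its triple bond. On the right stands one molecule, `CO[c:7]1[cH:10][c:4](=[O:9])[cH:2][c:5](C2CCC2)[o:1]1`, built on a six-membered ring that holds one oxygen. In that ring O1 links C5 to C7, and C4 links C2 to C10. O1-C5 drops to a single bond, C5-C2 rises to a double bond, and C2-C4 drops to a single bond. C7-C10 is drawn as a double bond in the product.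

Each reaction energy is taken between the separate, relaxed molecules of the two sides; one set of geometries, optimised at B3LYP-D3(BJ)/def2-SVP, serves both levels; the energies are electronic, in the gas phase. For this step the calculation gives a reaction energy of -76.2 kcal/mol at B3LYP-D3(BJ)/def2-SVP and of -68.6 kcal/mol at B3LYP-D3(BJ)/def2-TZVP; the shift is +7.6 kcal/mol. Among the 277 steps counted for this class, the median shift is +7.7 kcal/mol and eight of ten fall between +7.0 kcal/mol and +8.8 kcal/mol; this step, one of those counted, lies inside that span. As to a further step of the class, the estimate of the reaction energy at B3LYP-D3(BJ)/def2-TZVP is the value at B3LYP-D3(BJ)/def2-SVP plus 7.7 kcal/mol, with a margin of 1.1 kcal/mol, as far as that span reaches from the median; it is the shift's spread that the margin measures: how near either level comes to the true value is another matter. For this step the rule yields -76.2 kcal/mol plus 7.7 kcal/mol, that is -68.5 kcal/mol; the calculation at B3LYP-D3(BJ)/def2-TZVP has -68.6 kcal/mol, a gap of 0.1 kcal/mol, inside the margin.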